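Let us put `c1cc(-c2cnc[c:4]([N:2]=[N+:1]=[N-:6])[n:8]2)ccn1>>c1cc(-c2cnc[c:4]3[n:2][n:1][n:6][n:8]23)ccn1` on the board and start with the bonds that have to be made and broken. One bond has to be made, N8-N6, and it joins the end nitrogen of the azide group to the ring nitrogen beside C4. None has to be broken: N2 stays on C4, N1 stays on N2 and N6 stays on N1, so the chain of three nitrogens closes a five-membered ring with C4 and N8.

The step drawn here, read from left to right, is an azide-tetrazole ring closure.

We locate the saddle point and the minima on both sides at B3LYP-D3(BJ)/def2-SVP in the gas phase, and every other level we try is a single point on those same structures. How high is the barrier at the geometry's own level, and where does the product end up against the reactant? And how far does each number differ from one level to another?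

What follows is electronic energy at B3LYP-D3(BJ)/def2-SVP in the gas phase, with each barrier counted from the reactant at its lowest located minimum, wherever nothing else is named. The calculation finds a 21.9 kcal/mol barrier in electronic energy above the reactant at its lowest located minimum at B3LYP-D3(BJ)/def2-SVP in the gas phase. The closed ring comes with a reaction energy that comes to 4.9 kcal/mol in electronic energy between the reactant and the product, each at its lowest located minimum at B3LYP-D3(BJ)/def2-SVP in the gas phase.

Let us stay on the same basis set and go through the functionals. We write down a 23.0 kcal/mol barrier in electronic energy above the reactant at its lowest located minimum at B3LYP/def2-SVP//B3LYP-D3(BJ)/def2-SVP in the gas phase. Beside it goes a reaction energy that comes to 6.2 kcal/mol in electronic energy between the reactant and the product, each at its lowest located minimum at B3LYP/def2-SVP//B3LYP-D3(BJ)/def2-SVP in the gas phase.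

Next on the board comes a 23.5 kcal/mol barrier in electronic energy above the reactant at its lowest located minimum at ωB97X-D/def2-SVP//B3LYP-D3(BJ)/def2-SVP in the gas phase. With it we note a reaction energy that comes to 1.1 kcal/mol in electronic energy between the reactant and the product, each at its lowest located minimum at ωB97X-D/def2-SVP//B3LYP-D3(BJ)/def2-SVP in the gas phase. In electronic energy in the gas phase, the change from B3LYP-D3(BJ)/def2-SVP to ωB97X-D/def2-SVP//B3LYP-D3(BJ)/def2-SVP raises the barrier, counted from the reactant at its lowest located minimum, by 1.6 kcal/mol.

Another functional on that basis set brings a 22.1 kcal/mol barrier in electronic energy above the reactant at its lowest located minimum at PBE0-D3(BJ)/def2-SVP//B3LYP-D3(BJ)/def2-SVP in the gas phase. The step there carries a reaction energy that comes to 0.8 kcal/mol in electronic energy between the reactant and the product, each at its lowest located minimum at PBE0-D3(BJ)/def2-SVP//B3LYP-D3(BJ)/def2-SVP in the gas phase. In electronic energy in the gas phase, the change from B3LYP-D3(BJ)/def2-SVP to PBE0-D3(BJ)/def2-SVP//B3LYP-D3(BJ)/def2-SVP moves the barrier, counted from the reactant at its lowest located minimum, by 0.2 kcal/mol: the two values count as about the same.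

Now we keep that functional and change the basis set. We arrive at a 20.5 kcal/mol barrier in electronic energy above the reactant at its lowest located minimum at PBE0-D3(BJ)/def2-TZVP//B3LYP-D3(BJ)/def2-SVP in the gas phase. Alongside stands a reaction energy that comes to -1.1 kcal/mol in electronic energy between the reactant and the product, each at its lowest located minimum at PBE0-D3(BJ)/def2-TZVP//B3LYP-D3(BJ)/def2-SVP in the gas phase. In electronic energy in the gas phase, the change from B3LYP-D3(BJ)/def2-SVP to PBE0-D3(BJ)/def2-TZVP//B3LYP-D3(BJ)/def2-SVP lowers the barrier, counted from the reactant at its lowest located minimum, by 1.4 kcal/mol.

The remaining level changes functional and basis set at once. It brings a 23.1 kcal/mol barrier in electronic energy above the reactant at its lowest located minimum at M06-2X/6-311+G(d,p)//B3LYP-D3(BJ)/def2-SVP in the gas phase. For the closed ring we write a reaction energy that comes to 0.7 kcal/mol in electronic energy between the reactant and the product, each at its lowest located minimum at M06-2X/6-311+G(d,p)//B3LYP-D3(BJ)/def2-SVP in the gas phase. In electronic energy in the gas phase, the change from B3LYP-D3(BJ)/def2-SVP to M06-2X/6-311+G(d,p)//B3LYP-D3(BJ)/def2-SVP raises the barrier, counted from the reactant at its lowest located minimum, by 1.2 kcal/mol.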